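Take the bonds, and read them off the reaction as you see it drawn: `c1c(nc(cc1NC(N(c1[c:7]c(OC(C)C)nc(c1)Cl)C[CH:6]=[CH2:1])=O)Cl)Cl>>N(C(=O)N1C[C@H:6]([c:7]2c1cc(nc2OC(C)C)Cl)[CH2:1])c1cc(nc(Cl)c1)Cl`. C6-C7 is the one bond that forms, and no bond breaks. C1-C6, the double bond of the allyl group, falls to a single bond. In the product, C1 is a radical carbon, a methylene group outside the new ring. The drawing shows an attack of an aryl radical on an allyl group that closes a five-membered ring.

What sits on the reacting atoms? C7 is the radical carbon of a pyridine ring. On one side it has the ring carbon bearing the isopropoxy group, and on the other the ring carbon bearing the allyl nitrogen. C6 carries C1 and the methylene group joined to that nitrogen. The same nitrogen also carries a urea carbonyl group, and the urea's other nitrogen bears a dichloropyridine ring.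

That leaves you with open questions. How close are C6 and C7 in the transition structure? What has happened to the double bond there? How large is the barrier, and where does the step finish?

Look at the new bond: you find C6-C7 measuring 2.26 Å at the saddle point, against C6-C7 at 1.52 Å in the path's last minimum. And the double bond? The computation yields C1-C6 at 1.32 Å at the reactant end, then C1-C6 at 1.35 Å at the saddle and C1-C6 at 1.48 Å at the product end of the path.

Now for the energies, and a word on terms: values are gas-phase free energy (1 atm, 298 K, Grimme's treatment of low modes), measured from the path's first minimum. The origin of both energies and geometries is OrbMol v2 (a neural network potential). The ring closure has a 3.2 kcal/mol barrier. Where does the step finish? It comes out with a reaction energy of -32.0 kcal/mol between the path's two minima. The barrier comes from a single starting conformer. The potential aims to copy ωB97M-V/def2-TZVPD.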